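How far apart are the barriers of this step in two kinds of calculation, and what margin belongs on a next step of the same kind?

Start from the drawing: `COc1cccc([S@H+:1][SiH2-:5])c1>>COc1cccc([S:1][SiH3:5])c1`. As drawn, from left to right, this step is a shift of a hydrogen from sulfur to silicon in the Lewis adduct of a silylene with a single thiol molecule, the second half of the insertion into the S-H bond, computed in the gas phase.

Take the reacting atoms one at a time. S1 carries a formal positive charge and three groups: the aromatic ring, Si5 and H1. It is drawn with a defined configuration. Si5 carries a formal negative charge and, besides S1, two hydrogens. The ring is a benzene ring with a methoxy group on the carbon meta to the one bonded to S1, so a single ring carbon lies between those two substituted positions. H1 is the atom that changes partner: S1-H1 breaks and Si5-H1 forms. In the product, Si5-H1 is the new bond, Si5 bears three hydrogens, S1 bears the ring and Si5, and both formal charges are gone.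

Both barriers are electronic energies in the gas phase, counted from the reactant at its lowest located minimum, on geometries from B3LYP-D3(BJ)/def2-SVP. From B3LYP-D3(BJ)/def2-SVP to B3LYP-D3(BJ)/def2-TZVP this step's barrier goes from 13.3 kcal/mol to 14.4 kcal/mol: by +1.1 kcal/mol. In its class 141 steps are computed alike, median move +1.1 kcal/mol; the middle eight tenths reach from +0.3 kcal/mol to +1.5 kcal/mol: this step lies inside that span. In eight of ten or more of these steps the class's median, added to the barrier at B3LYP-D3(BJ)/def2-SVP, gave the barrier at B3LYP-D3(BJ)/def2-TZVP to within 0.8 kcal/mol: on a next step of the class computed alike allow for that much. This step's own barriers, 13.3 kcal/mol at B3LYP-D3(BJ)/def2-SVP and 14.4 kcal/mol at B3LYP-D3(BJ)/def2-TZVP, differ by 1.1 kcal/mol; the median puts the sum at 14.4 kcal/mol, a distance of 0.0 kcal/mol: within the allowance. This step is itself among the 141 steps counted.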